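Question: how far does the barrier of the step `N#CC[N:6]=[N+:1]=[N-:2].CC(=O)[C:7]#[CH:5]>>CC(=O)[c:7]1[n:2][n:1][n:6](CC#N)[cH:5]1` depend on the kind of calculation, and what is there to allow for on a next step of its class?

The step drawn here, read from left to right, is a 1,3-dipolar cycloaddition of an azide to an alkyne.

The bonds to be made are N6-C5 and N2-C7, and no bond breaks outright. N6-N1 and N1-N2, the two double bonds drawn in the azide chain, and C5-C7, the triple bond of the alkyne, all stay in place as bonds and come out of the step with reduced order.

The first reactant, `N#CC[N:6]=[N+:1]=[N-:2]`, is azidoacetonitrile. Its azide group is a chain of three nitrogens: N6 bears the methylene carbon, N1 in the middle carries the formal positive charge, and N2 at the end carries the formal negative charge and has no other partner. The methylene carbon links N6 to the cyano group, and neither of these two groups has a bond on the list of changes. The second reactant, `[CH:5]#[C:7]C(C)=O`, is a ketone with a terminal alkyne: C5 bears a hydrogen, and C7 bears the acetyl group.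

As drawn, the substituted end of the azide, N6, joins the hydrogen-bearing carbon C5, and the bare end, N2, joins the acetyl-bearing carbon C7. At the saddle point the reacting atoms N6, N1, N2, C7 and C5 form a ring of five atoms.

New in `CC(=O)[c:7]1[cH:5][n:6](CC#N)[n:1][n:2]1` is a five-membered ring of three nitrogens and two carbons, closed by N6-C5 and N2-C7. N6 now bears the cyanomethyl group, C7 the acetyl group and C5 its hydrogen, while N1 and N2 bear no substituent and the formal charges of the azide are gone.

Geometries from B3LYP-D3(BJ)/def2-SVP; on them electronic energies in the gas phase, barriers from the separated molecules.

10.8 kcal/mol at B3LYP-D3(BJ)/def2-SVP, 16.2 kcal/mol at ωB97M-V/def2-TZVP: this step's barrier moves by +5.4 kcal/mol between the two.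

Of its class 125 steps are computed alike: for them that move has a median of +5.8 kcal/mol, and eight of ten lie between +5.1 kcal/mol and +6.7 kcal/mol: this step lies inside that span.

The barrier at B3LYP-D3(BJ)/def2-SVP with the class's median added came within 0.9 kcal/mol of the barrier at ωB97M-V/def2-TZVP in eight of ten or more of these steps: allow for as much on a next step of the class.

Held against this step: the sum, 16.6 kcal/mol, lies 0.4 kcal/mol from the barrier at ωB97M-V/def2-TZVP, 16.2 kcal/mol: inside the allowance.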